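Question: which bonds change in the step `CCC[C:4]#[N+:6][S-:3].C1C[C:7](=[O:9])C1>>CCC[C:4]1=[N:6][S:3][C:7]2(CCC2)[O:9]1`, how far have they come at the transition state, and how high is the barrier?

C4-O9 and S3-C7 have to form, and these two new bonds join the molecules. O9-C7 drops to a single bond, and C4-N6, drawn triple on the left, is drawn double on the right. The step drawn here, read from left to right, is a 1,3-dipolar cycloaddition of a nitrile sulfide to a carbonyl group. Partner A is `CCC[C:4]#[N+:6][S-:3]`, which bears S3, C4 and N6, and partner B is `[O:9]=[C:7]1CCC1`, which bears C7 and O9. A propyl chain sits on C4, and C7 is the carbonyl carbon, flanked by two ring methylene groups. The product carries a five-membered ring that shares one atom with the four-membered ring of partner B.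

Does the change pass through an intermediate, or does a single saddle point separate the two ends? The path runs in one stage. How far apart do the reacting atoms still stand at that saddle point? The optimised structure has C4-O9 at 1.94 Å and S3-C7 at 2.52 Å at the transition state. The new ring then closes, with C4-O9 measuring 1.37 Å at the product end of the path and S3-C7 measuring 1.87 Å.

How far has each bond come in its bonding? By bond order is meant the Wiberg bond order in the IAO basis, by charge the IAO charge, at B3LYP-D3(BJ)/def2-SVP. Which of the two new bonds carries the greater bond order at the saddle point? The bond order of C4-O9 at the transition state, 0.32, is smaller than that of S3-C7, 0.38. What do the bonds drawn as multiple show at that point? Their values are a C4-N6 bond order of 2.23 at the transition state and an O9-C7 bond order of 1.51. Where between reactant and product does this structure lie? The two forming bonds have made 36% of their change in bond order on average, and this is an early transition state.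

Which partner gives electrons? Partner A has given up 0.14 e of charge at the transition state, and partner B has taken up 0.14 e of charge at the transition state. Turning to the frontier orbitals, the gap from the HOMO of partner A to the LUMO of partner B at B3LYP-D3(BJ)/def2-SVP, 4.9 eV, is smaller than the gap from the HOMO of partner B to the LUMO of partner A at B3LYP-D3(BJ)/def2-SVP, 6.5 eV.

How high is the barrier? For the energies, the level is ωB97M-V/def2-TZVP//B3LYP-D3(BJ)/def2-SVP in the gas phase, the energies are given in electronic energy and a barrier is counted from the complex of the two partners, unless something else is named. The calculation gives a barrier of 15.7 kcal/mol at ωB97M-V/def2-TZVP//B3LYP-D3(BJ)/def2-SVP in the gas phase, in electronic energy, above the complex of the two partners. What does it cost to bend each partner into shape? The electronic distortion energy of partner A at B3LYP-D3(BJ)/def2-SVP in the gas phase, 21.1 kcal/mol, is larger than that of partner B, 9.9 kcal/mol. Against this cost stands an electronic interaction energy of -27.8 kcal/mol between the two distorted partners at the transition state at B3LYP-D3(BJ)/def2-SVP in the gas phase.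

Where does the step end? Beyond the saddle point lies the product, with a reaction energy of -27.6 kcal/mol at ωB97M-V/def2-TZVP//B3LYP-D3(BJ)/def2-SVP in the gas phase, in electronic energy, between the minima at the two ends of the path.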